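The bonds to be made in `CCC(=O)[C:8](COC/[CH:5]=[CH:3]/[CH:2]=[CH2:1])=[CH2:9]>>CCC(=O)[C@@:8]12COC[C@H:5]1[CH:3]=[CH:2][CH2:1][CH2:9]2` are C1-C9 and C5-C8. The step drawn here, read from left to right, is an intramolecular Diels-Alder reaction. In the drawn structures, C1-C2, C3-C5 and C9-C8 each drops to a single bond, and C2-C3 rises to a double bond. An ether oxygen and two methylene groups link C5 to C8, and C8 also carries the carbonyl group of an ethyl ketone. The product has two new rings, a six-membered all-carbon ring and a five-membered ring that holds the ether oxygen, and they share one bond.

The saddle point and the minima on both sides were optimised at B3LYP-D3(BJ)/def2-SVP, in the gas phase. At this saddle point the ring fusion is trans, and the carbonyl group on C8 is s-cis, with its oxygen on the same side of its bond to C8 as the double bond C9-C8. Every other level used here is a single point on those geometries. How high is the barrier at each level? How far does the number differ from one level to the next, and what reaction energy does each level give?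

Unless something else is named, an energy here is an electronic energy at B3LYP-D3(BJ)/def2-SVP in the gas phase, and a barrier is counted from the reactant at its lowest located minimum. The basis set changes to begin with, and the functional stays. In electronic energy in the gas phase, the change from B3LYP-D3(BJ)/def2-SVP to B3LYP-D3(BJ)/6-31G(d)//B3LYP-D3(BJ)/def2-SVP moves the barrier, counted from the reactant at its lowest located minimum, by 0.5 kcal/mol, which counts as about the same. With the next basis set, in electronic energy in the gas phase, the change from B3LYP-D3(BJ)/def2-SVP to B3LYP-D3(BJ)/def2-TZVP//B3LYP-D3(BJ)/def2-SVP raises the barrier, counted from the reactant at its lowest located minimum, by 2.9 kcal/mol. Two further levels change the functional, the second of them the basis set as well. In electronic energy in the gas phase, the change from B3LYP-D3(BJ)/def2-SVP to B3LYP/def2-SVP//B3LYP-D3(BJ)/def2-SVP raises the barrier, counted from the reactant at its lowest located minimum, by 7.6 kcal/mol. For the second, in electronic energy in the gas phase, the change from B3LYP-D3(BJ)/def2-SVP to B3LYP/6-31G(d)//B3LYP-D3(BJ)/def2-SVP raises the barrier, counted from the reactant at its lowest located minimum, by 8.1 kcal/mol. The last level changes both functional and basis set. There, in electronic energy in the gas phase, the change from B3LYP-D3(BJ)/def2-SVP to M06-2X/def2-TZVP//B3LYP-D3(BJ)/def2-SVP raises the barrier, counted from the reactant at its lowest located minimum, by 4.8 kcal/mol.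

Now the barriers themselves. For making C1-C9 and C5-C8, the calculation gives an 18.9 kcal/mol barrier in electronic energy above the reactant at its lowest located minimum at B3LYP-D3(BJ)/def2-SVP in the gas phase. In the order of the shifts, next comes a 19.4 kcal/mol barrier in electronic energy above the reactant at its lowest located minimum at B3LYP-D3(BJ)/6-31G(d)//B3LYP-D3(BJ)/def2-SVP in the gas phase. Then stands a 21.8 kcal/mol barrier in electronic energy above the reactant at its lowest located minimum at B3LYP-D3(BJ)/def2-TZVP//B3LYP-D3(BJ)/def2-SVP in the gas phase. The two levels with the other functional give a 26.5 kcal/mol barrier in electronic energy above the reactant at its lowest located minimum at B3LYP/def2-SVP//B3LYP-D3(BJ)/def2-SVP in the gas phase and a 27.0 kcal/mol barrier in electronic energy above the reactant at its lowest located minimum at B3LYP/6-31G(d)//B3LYP-D3(BJ)/def2-SVP in the gas phase. The series ends with a 23.6 kcal/mol barrier in electronic energy above the reactant at its lowest located minimum at M06-2X/def2-TZVP//B3LYP-D3(BJ)/def2-SVP in the gas phase.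

Now the reaction energies, in the same order of levels. The step from reactant to product has a reaction energy in electronic energy between the separate, relaxed molecules of the two sides at B3LYP-D3(BJ)/def2-SVP in the gas phase that comes to -27.5 kcal/mol. Next comes a reaction energy in electronic energy between the separate, relaxed molecules of the two sides at B3LYP-D3(BJ)/6-31G(d)//B3LYP-D3(BJ)/def2-SVP in the gas phase that comes to -26.8 kcal/mol, and then a reaction energy in electronic energy between the separate, relaxed molecules of the two sides at B3LYP-D3(BJ)/def2-TZVP//B3LYP-D3(BJ)/def2-SVP in the gas phase that comes to -21.2 kcal/mol. The two following entries are a reaction energy in electronic energy between the separate, relaxed molecules of the two sides at B3LYP/def2-SVP//B3LYP-D3(BJ)/def2-SVP in the gas phase that comes to -21.3 kcal/mol and a reaction energy in electronic energy between the separate, relaxed molecules of the two sides at B3LYP/6-31G(d)//B3LYP-D3(BJ)/def2-SVP in the gas phase that comes to -20.6 kcal/mol. The series ends with a reaction energy in electronic energy between the separate, relaxed molecules of the two sides at M06-2X/def2-TZVP//B3LYP-D3(BJ)/def2-SVP in the gas phase that comes to -28.6 kcal/mol.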